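`C[CH:9]=[C:4]=O.COC(OC)[CH:7]=[O:8]`

Two bonds have to be made in this step: C9-C7 forms, and C4-O8 forms. Nothing is broken outright, but two double bonds are given up: C9-C4 drops to a single bond, and C7-O8 drops to a single bond. C9 and C4 are the two carbons of the ketene `C[CH:9]=[C:4]=O`, with the methyl group on C9 and the oxygen on C4. C7 and O8 are the carbonyl group of the aldehyde `COC(OC)[CH:7]=[O:8]`, and C7 carries the carbon with the two methoxy groups. The product `COC(OC)[C@@H:7]1[C@H:9](C)[C:4](=O)[O:8]1` is a lactone whose ring has four members: C7, C9, C4 and O8.

Before planning around this reaction, I want to know how high its barrier is. The saddle point and the minima on both sides were optimised at B3LYP-D3(BJ)/def2-SVP, and every other level here is a single point on those geometries. What barrier does the geometry's own level give? What do the other levels give for this same saddle point? What reaction energy goes with each of them? And how far is each barrier from the one at the geometry's own level?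

The level is B3LYP-D3(BJ)/def2-SVP in the gas phase and the energies are given in electronic energy, unless something else is named; a barrier is counted from the separated molecules. For the reaction as drawn, the calculation gives a barrier of 19.4 kcal/mol in electronic energy above the separated molecules at B3LYP-D3(BJ)/def2-SVP in the gas phase. The first single point brings a barrier of 22.2 kcal/mol in electronic energy above the separated molecules at B3LYP-D3(BJ)/def2-TZVP//B3LYP-D3(BJ)/def2-SVP in the gas phase. The second single point has a barrier of 24.3 kcal/mol in electronic energy above the separated molecules at M06-2X/def2-TZVP//B3LYP-D3(BJ)/def2-SVP in the gas phase. The third, on those same structures, comes to a barrier of 22.7 kcal/mol in electronic energy above the separated molecules at ωB97M-V/def2-TZVP//B3LYP-D3(BJ)/def2-SVP in the gas phase.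

Now the two ends of the step, with the lactone set against the ketene and the aldehyde. The geometry's own level yields a -38.3 kcal/mol reaction energy in electronic energy between the separate, relaxed molecules of the two sides at B3LYP-D3(BJ)/def2-SVP in the gas phase. Next in the sequence stands a -30.8 kcal/mol reaction energy in electronic energy between the separate, relaxed molecules of the two sides at B3LYP-D3(BJ)/def2-TZVP//B3LYP-D3(BJ)/def2-SVP in the gas phase. The second single point has a -36.0 kcal/mol reaction energy in electronic energy between the separate, relaxed molecules of the two sides at M06-2X/def2-TZVP//B3LYP-D3(BJ)/def2-SVP in the gas phase. The third brings a -37.9 kcal/mol reaction energy in electronic energy between the separate, relaxed molecules of the two sides at ωB97M-V/def2-TZVP//B3LYP-D3(BJ)/def2-SVP in the gas phase.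

That leaves the gap between each single point and the starting barrier, taken in the same sequence. For the first single point, in electronic energy in the gas phase, the change from B3LYP-D3(BJ)/def2-SVP to B3LYP-D3(BJ)/def2-TZVP//B3LYP-D3(BJ)/def2-SVP raises the barrier, counted from the separated molecules, by 2.8 kcal/mol. For the second, in electronic energy in the gas phase, the change from B3LYP-D3(BJ)/def2-SVP to M06-2X/def2-TZVP//B3LYP-D3(BJ)/def2-SVP raises the barrier, counted from the separated molecules, by 4.9 kcal/mol. And for the third, in electronic energy in the gas phase, the change from B3LYP-D3(BJ)/def2-SVP to ωB97M-V/def2-TZVP//B3LYP-D3(BJ)/def2-SVP raises the barrier, counted from the separated molecules, by 3.3 kcal/mol.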